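What sits on and next to the reacting atoms in `Br/[CH:1]=[CH:8]/[CH:7]=[CH2:6].O=C1OC[CH:3]=[CH:9]1>>O=C1OC[C@@H:3]2[CH2:6][CH:7]=[CH:8][C@H:1](Br)[C@H:9]12`?

As drawn, from left to right, this step is a Diels-Alder reaction.

The diene is an open chain of four carbons, C1, C8, C7 and C6. C1 bears a bromine atom and one hydrogen. C6 is a methylene end. The inner carbons, C7 and C8, bear one hydrogen each.

What does the dienophile bring? It is a five-membered ring ester, and its double bond, C3-C9, lies inside that ring. C9 is bonded to the carbonyl carbon. C3 is bonded to the ring methylene, whose other neighbour is the ring oxygen. C3 and C9 bear one hydrogen each.

Which bonds change? Two bonds form: C6-C3 and C1-C9. C3-C9 drops to a single bond. C6-C7 and C8-C1 each drop to a single bond, and C7-C8 rises to a double bond.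

What is new in the product? A six-membered carbon ring now shares C3-C9 with the ring ester. C1 keeps its bromine and gains a bond to C9, C6 is a ring methylene, and C1, C3 and C9 are stereocentres.

The two barriers are taken from the separated molecules; one level serves throughout, B3LYP-D3(BJ)/def2-SVP, for geometries and harmonic frequencies too; free energies are for ideal gases at 1 atm each, 298.15 K; in this class two molecules meet at the saddle point. To the electronic barrier are added the changes in zero-point energy and thermal enthalpy and the entropy term, which is minus the temperature times the change in entropy. In free energy the barrier of this step reads 29.2 kcal/mol, in electronic energy 13.9 kcal/mol: they differ by the correction, +15.3 kcal/mol. By itself the entropy term is +14.3 kcal/mol: two molecules that moved freely are one unit at the saddle point, and that motion is now vibration. 3,917 steps of the class are counted: their median correction is +15.0 kcal/mol, and four of five run from +14.2 kcal/mol to +15.8 kcal/mol; this step's correction lies inside that range. An estimate for a further step of the class: its electronic barrier and 15.0 kcal/mol on top, give or take 0.8 kcal/mol; at least four counted steps in five bear that out. 13.9 kcal/mol plus 15.0 kcal/mol makes 28.9 kcal/mol; computed: 29.2 kcal/mol; the gap, 0.3 kcal/mol, lies inside the margin. On the same geometries the more reliable ωB97M-V/def2-TZVP gives this step an electronic barrier of 21.1 kcal/mol.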